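`C[B:8](C)[CH2:1]/[CH:7]=[CH:2]/F`

Boron atom B8 carries two methyl groups and a bond to C1, a methylene carbon. C1 is joined to C7, which has one hydrogen and a double bond to C2. C2 bears the fluorine and one hydrogen. The step as drawn is `C[B:8](C)[CH2:1]/[CH:7]=[CH:2]/F>>C[B:8](C)[C@H:2](F)[CH:7]=[CH2:1]`. The step drawn here, read from left to right, is a 1,3-borotropic shift of an allylboron compound. Read across the arrow, B8-C2 forms and B8-C1 breaks. C7-C2 drops to a single bond, and C1-C7 rises to a double bond. C2 then carries both fluorine and boron, and C1 becomes a terminal methylene group.

From these structures the forecaster reasoned that no intermediate could form, so the path should run in one stage. The forecaster pictured the empty orbital on boron overlapping the alkene in a single motion. The forecaster reasoned that the shift would reorganise one delocalised allyl fragment, so the bond to C1 and the bond to C2 should advance in step. The forecaster argued that fluorine would lose its conjugation with the double bond, and that the internal alkene would give way to a terminal one. The forecaster supposed that donation from fluorine into the empty orbital on boron should give some compensation (probably a mistake, since the saturated C2 keeps the two atoms out of conjugation in the product), but that the step should still be uphill overall. An uphill shift should place the transition state toward the product side, which would make it late. The forecaster reasoned that the two methyl groups would raise the barrier a little, and that fluorine would add an electronic penalty.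

For the energies along the path, the level is B3LYP-D3(BJ)/def2-SVP in the gas phase and the energies are given in electronic energy, unless something else is named; a barrier is counted from the minimum at the reactant end of the path. The bond orders are of Wiberg's kind, in the IAO basis and the charges are IAO charges. The two bonds at B8 are the ones to follow: at 25% of the stretch of the path in which the bonds change the electronic energy at B3LYP-D3(BJ)/def2-SVP in the gas phase is 8.6 kcal/mol above the minimum at the reactant end of the path, with B8-C2 at 2.37 Å (bond order 0.19), B8-C1 at 1.60 Å (0.91). Where does the transition state lie? The transition state comes at 61% of the stretch of the path in which the bonds change. The blind forecast that the path would run in one stage holds: the path has a single stage. The same two bonds at B8 come next: at 61% of the stretch of the path in which the bonds change the electronic energy at B3LYP-D3(BJ)/def2-SVP in the gas phase is 17.5 kcal/mol above the minimum at the reactant end of the path, with B8-C2 at 1.75 Å (bond order 0.64), B8-C1 at 1.89 Å (0.53). On the position of this saddle point, the blind forecast that the transition state would be late does not hold: judged by how far the bond changes have come at the transition state, 56% on average (under 40% early, over 60% late), the transition state is central; the per cent of the stretch says where it lies on the way, which is another measure. Do the two bonds at B8 change together or one after the other? B8-C2 reaches half of its change at 52% of the stretch of the path in which the bonds change, and B8-C1 reaches half of its change at 63% of that stretch. B8-C2 is further along than B8-C1 at the transition state. The blind forecast that the two bonds would change together along the path has the numbers leaning against it: they put B8-C2 ahead of B8-C1, though not by enough on every measure for a firm call.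

How high is the saddle point? The calculation gives a 15.6 kcal/mol barrier in electronic energy above the minimum at the reactant end of the path at ωB97M-V/def2-TZVP//B3LYP-D3(BJ)/def2-SVP in the gas phase. The path itself has a 17.5 kcal/mol barrier in electronic energy above the minimum at the reactant end of the path at B3LYP-D3(BJ)/def2-SVP in the gas phase. The blind forecast of 14.0 kcal/mol for the barrier in electronic energy above the minimum at the reactant end of the path at B3LYP-D3(BJ)/def2-SVP in the gas phase came out 3.5 kcal/mol too low. At 61% of the stretch of the path in which the bonds change the path is not yet at its end: the energy there lies 15.0 kcal/mol above the minimum at the product end of the path. The step has a 2.5 kcal/mol reaction energy in electronic energy between the minima at the two ends of the path at B3LYP-D3(BJ)/def2-SVP in the gas phase.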